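In `COC(=O)C[N+:9](=[CH2:7])[O-:4]` the atom N9 carries a positive formal charge; it is doubly bonded to the methylene carbon C7, singly bonded to O4, which carries a negative formal charge, and joined through a second methylene carbon to the methyl ester group. In `C[C:8](CO)=[CH2:5]` the alkene carbon C8 carries a methyl group and a hydroxymethyl group, and the other alkene carbon, C5, is a methylene end. The product as drawn is `COC(=O)C[N:9]1[CH2:7][CH2:5][C@@:8](C)(CO)[O:4]1`.

The step drawn here, read from left to right, is a 1,3-dipolar cycloaddition of a nitrone to an alkene.

Two bonds form, C7-C5 and O4-C8. O4 thus ends up on the carbon with the two substituents, and C7 on the methylene end. C7-N9 drops to a single bond, and C5-C8 drops to a single bond. N9-O4 is drawn as a single bond on both sides of the arrow. The ring of the drawn product has five atoms: N9, C7, C5, C8 and O4. The formal charges on N9 and O4 are gone in that drawing, the ester side chain stays on N9, and C8 is now a ring carbon carrying O4, C5, the methyl group and the hydroxymethyl group.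

The drawing leaves the energy profile open: the place of the transition state, the height of the barrier and the progress of the bonds at that point all have to come from the calculation. In what follows, unless something else is named, barriers are counted from the complex of the two partners and given in electronic energy, in the gas phase, at B3LYP-D3(BJ)/def2-SVP. Throughout, the bond orders are of Wiberg's kind, in the IAO basis. The path runs in one stage.

Where does the transition state lie? The transition state is reached at 42% of the stretch of the path in which the bonds change. At that saddle point the atoms to look at are C7 with C5, and O4 with C8. 42% into the stretch of the path in which the bonds change, the electronic energy at B3LYP-D3(BJ)/def2-SVP in the gas phase stands at 14.1 kcal/mol above the complex of the two partners; C7-C5 is 2.14 Å long (bond order 0.41), O4-C8 is 2.26 Å long (0.26).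

How high is the barrier? The climb comes out as a 14.1 kcal/mol barrier in electronic energy above the complex of the two partners at B3LYP-D3(BJ)/def2-SVP in the gas phase. Beside it stands a 17.7 kcal/mol barrier in electronic energy above the complex of the two partners at ωB97M-V/def2-TZVP//B3LYP-D3(BJ)/def2-SVP in the gas phase.

By the change in bond order, how far along is the transition state? The two forming bonds have made 35% of their change in bond order at the transition state, on average: by that measure (under 40% early, over 60% late) it is early; where it lies on the way, in per cent of the stretch, is another measure.

Then the bonds to look at are C7-C5 and O4-C8. 98% into the stretch of the path in which the bonds change, the electronic energy at B3LYP-D3(BJ)/def2-SVP in the gas phase stands at 19.1 kcal/mol below the complex of the two partners; C7-C5 is 1.56 Å long (bond order 0.97), O4-C8 is 1.62 Å long (0.81).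

At 98% of that stretch the path is not yet at its end: the energy there lies 5.7 kcal/mol above the minimum at the product end of the path. The step as a whole has a reaction energy of -24.8 kcal/mol in electronic energy between the minima at the two ends of the path at B3LYP-D3(BJ)/def2-SVP in the gas phase.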